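Which atoms join in this step, and what happens to the bonds around them? Start with the groups at the reacting atoms in the drawing, `C[N+:4]([C-:2](c1ccccc1F)[CH:5]=[CH2:8])=[CH2:7]>>C[N:4]1[C:2](c2ccccc2F)=[CH:5][CH2:8][CH2:7]1`: C7 is a methylene end on N4, and C8 is a methylene end on C5. As drawn, from left to right, this step is a 1,5-electrocyclisation of a C-vinyl azomethine ylide.

On the reactant side, N4 carries a formal positive charge, bears a methyl group and is double-bonded to C7. Its other neighbour, C2, carries a formal negative charge and bears a phenyl ring with a fluorine ortho to the point of attachment. C2 is also joined to C5, which holds one hydrogen and is double-bonded to C8.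

The product is a neutral five-membered ring made of N4, C2, C5, C8 and C7. The one new bond is C7-C8, and it closes that ring. The drawing shows no bond that breaks outright. N4-C7 drops to a single bond, and C5-C8 drops to a single bond as well, while C2-C5 rises to a double bond. In the product, N4 has three single bonds, to its methyl group, C2 and C7. C7 and C8 are neighbouring methylene groups of the ring.

The geometries come from B3LYP-D3(BJ)/def2-SVP and stay the same at both levels; the energies are electronic, in the gas phase; each reaction energy is taken between the reactant and the product, each at its lowest located minimum. This step's reaction energy is -40.6 kcal/mol at M06-2X/def2-TZVP and -44.7 kcal/mol at ωB97M-V/def2-TZVP; the shift is -4.1 kcal/mol. In this class, with 124 steps counted, shifts run from -4.4 kcal/mol to -2.1 kcal/mol in eight cases of ten, with a median of -3.5 kcal/mol; this step is among those counted and lies inside that span. Given a further step of the class, the estimate of the reaction energy at ωB97M-V/def2-TZVP is the value at M06-2X/def2-TZVP less 3.5 kcal/mol, give or take 1.4 kcal/mol (how far that span reaches from its median); the margin is on the shift between the two levels alone, not on how accurate either level is. Worked on this step, -40.6 kcal/mol less 3.5 kcal/mol makes -44.1 kcal/mol; the value computed at ωB97M-V/def2-TZVP is -44.7 kcal/mol, 0.6 kcal/mol away, inside the margin.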